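Groups at the reacting atoms, straight off the drawing of `CO[C:8]1=[CH:4][CH2:6][S:5](=O)(=O)[CH2:7][CH:2]=[CH:1]1>>CO/[C:8]([CH:4]=[CH2:6])=[CH:1]/[CH:2]=[CH2:7].O=[S:5]=O`: S5 carries two oxo oxygens and sits between two methylene carbons, C6 and C7. C6 has two hydrogens and is joined to S5 and C4. C7 has two hydrogens and is joined to S5 and C2. C4 and C2 are alkene carbons, each with one hydrogen. The one substituent on the carbon skeleton is a methoxy group, and it stands on C8, which is joined to C4 and C1. Counting along the ring, C8 lies two bonds from C6 and three bonds from C7, so the methoxy group sits on the C6 side of the ring. C1 bears one hydrogen. The ring as drawn has seven members, in the order S5, C6, C4, C8, C1, C2, C7. Its two double bonds are C4-C8 and C1-C2, and they are linked through the single bond C8-C1. No atom in the drawing has a formal charge.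

The step drawn here, read from left to right, is a cheletropic loss of sulfur dioxide from a 2,7-dihydrothiepine 1,1-dioxide to a hexa-1,3,5-triene whose middle double bond is cis along the chain.

Now the bond changes, atom by atom. Two bonds break: C6-S5 and C7-S5. Sulfur leaves with both of its oxygens as sulfur dioxide, and one molecule becomes two. The six ring carbons stay linked as an open chain, running C6, C4, C8, C1, C2, C7. No pair of atoms that stood apart in the ring gets joined. The double bonds shift along that chain. C6-C4 rises to a double bond. C4-C8 drops to a single bond. C8-C1 rises to a double bond. C1-C2 drops to a single bond. C2-C7 rises to a double bond. Reading the chain from end to end gives three double bonds with two single bonds between them, and C6 and C7 are now its methylene ends. The methoxy group stays on C8, and its carbon-oxygen bonds are untouched. In the triene, C8 carries the methoxy group and the vinyl unit of C4 and C6. Its double-bond partner C1 carries a hydrogen and the vinyl unit of C2 and C7.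

How far a bond has come means the share that it has made of its change in Wiberg bond order between the path's two ends; energies are electronic, at B3LYP-D3(BJ)/def2-SVP, in the gas phase, counted from the minimum at the reactant end of the path. 16.8 kcal/mol is the barrier, +7.3 kcal/mol the reaction energy. The saddle point in numbers: C6-S5 2.54 Å (bond order 0.19) and C7-S5 2.17 Å (bond order 0.40). 61%: so far, on the mean, the two breaking bonds have come at the saddle point; over 106 steps of the class, computed alike, the median is 64%, and the middle eight tenths run from 59% to 67%: this step lies inside that span. Of these steps the half with a reaction energy of +12.3 kcal/mol or under has its saddle points at a median of 63%, the other half at 65%: 2 points apart, the less uphill half the less far along, but step by step the tie is weak (a correlation of +0.47 between reaction energy and progress; under +0.50): in this class the two halves do not part clearly; this step is of the less uphill half. Its class beside two others computed alike, in the order of their median reaction energies; each gives that median and the median of how far the bonds have come at the saddle points: a reduction of a carbonyl group by a borane (hydride from boron to carbon), 156 steps: -41.2 kcal/mol, 31%; a hetero-Diels-Alder reaction of a diene with a heterodienophile, 617 steps: -15.4 kcal/mol, 43%; this step's class, 106 steps: +12.3 kcal/mol, 64%. A next step of this step's class has 5 points to allow for around the class's median: eight of ten or more of its steps keep within that. With the geometries unchanged, a better level, ωB97M-V/def2-TZVP, gives this step a barrier of 33.9 kcal/mol and a reaction energy of +19.3 kcal/mol. At ωB97M-V/def2-TZVP the median reaction energy for this step's class would be about +22 kcal/mol in place of +12.3 kcal/mol.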